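One drawing comes first: `COC(=O)Oc1cccc([C:1]#[N+:6][S-:9])c1.[CH:7]#[CH:2]>>COC(=O)Oc1cccc(-[c:1]2[n:6][s:9][cH:2][cH:7]2)c1`. The forecaster thought of a dipole adding its two ends across a triple bond. The step drawn here, read from left to right, is a 1,3-dipolar cycloaddition of a nitrile sulfide to an alkyne. Partner A is `COC(=O)Oc1cccc([C:1]#[N+:6][S-:9])c1`, which bears C1, N6 and S9, and partner B is `[CH:7]#[CH:2]`, which bears C2 and C7.

What exactly can be read off these structures? C1 carries the aryl ring and shares a triple bond with N6, and N6 is bound to S9. The carbonate ester group stands meta to C1 on that ring. C2 and C7 share a triple bond. C1-C7 and S9-C2 are the two new bonds. The product carries a five-membered ring.

Three things have to be known beyond the drawing: how hard the climb is, how far apart the reacting atoms stand at the top, and where that top lies on the path. On the climb, the forecaster reasoned that a soft, reactive dipole with a small orbital gap should add readily. It also thought that the aryl ring would stabilise the dipole a little and raise the barrier modestly. On the distances, the forecaster argued that carbon-carbon overlap should be tighter, and it pictured the large, diffuse sulfur sitting farther out from C2. On the place along the path, the forecaster expected both new bonds to be still long at the top, and it judged that the energy release of closing the ring would have hardly begun. The forecaster concluded that the transition state should come early.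

Distances are the plainest thing to test, so take the carbon pair C1 and C7 to begin with. The optimised structure has C1-C7 measuring 2.27 Å at the transition state. The forecast of 2.25 Å for C1-C7 was 0.02 Å too short, which counts as a hit. The sulfur contact stands apart from that one, with S9-C2 measuring 2.77 Å. The forecast of 2.60 Å for S9-C2 was 0.17 Å too short. How do these contacts compare with finished bonds? The closed ring has C1-C7 measuring 1.44 Å at the product end of the path and S9-C2 measuring 1.72 Å.

A distance alone leaves open how much bonding is present at the top. The charges are IAO charges and the bond orders are of Wiberg's kind, in the IAO basis, at B3LYP-D3(BJ)/def2-SVP. The saddle point has C1-C7 with a bond order of 0.24 at the transition state and S9-C2 with a bond order of 0.22. How far is that along the whole change? C1-C7 has covered 20% of the way to its product bond order, and S9-C2 has covered 18% of the way to its product bond order. On average the two forming bonds stand at 19% of their change in bond order. As to the place of the saddle point on the path, the blind forecast that the transition state would be early holds: this is an early transition state.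

Can the two new bonds be told apart in their progress? At the transition state, C1-C7 and S9-C2 are about equally far along, with a synchronicity of 0.95 at the transition state. Along the path the bonds change in one stage. And what of the two bonds drawn triple at the start? The saddle point has C1-N6 with a bond order of 2.15 at the transition state and C7-C2 with a bond order of 2.69.

Has charge moved between the partners by then? Partner A has given up 0.03 e of charge at the transition state, and partner B has taken up 0.03 e of charge at the transition state. The sulfur end carries -0.09 e on S9 at the reactant end of the path, then 0.03 e on S9 at the transition state.

That leaves the energy, the one question the geometry cannot answer. What follows is electronic energy at ωB97M-V/def2-TZVP on geometries from B3LYP-D3(BJ)/def2-SVP in the gas phase wherever nothing else is named, with each barrier counted from the complex of the two partners. What does the closed ring pay back? The calculation arrives at a reaction energy in electronic energy between the minima at the two ends of the path at ωB97M-V/def2-TZVP//B3LYP-D3(BJ)/def2-SVP in the gas phase that comes to -81.7 kcal/mol. For the climb to the saddle point, the computed result is a barrier in electronic energy above the complex of the two partners at ωB97M-V/def2-TZVP//B3LYP-D3(BJ)/def2-SVP in the gas phase that comes to 16.1 kcal/mol. The blind forecast of 10.0 kcal/mol for the barrier in electronic energy above the complex of the two partners at ωB97M-V/def2-TZVP//B3LYP-D3(BJ)/def2-SVP in the gas phase was 6.1 kcal/mol too low.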